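`O=[C:3]1[CH:8]=[C:7](c2ccccc2)[C@@H:9]1Oc1ccccc1>>O=[C:3]=[CH:8]/[C:7](c1ccccc1)=[CH:9]/Oc1ccccc1`

`O=[C:3]1[CH:8]=[C:7](c2ccccc2)[C@H:9]1C(F)(F)F>>O=[C:3]=[CH:8]/[C:7](c1ccccc1)=[CH:9]/C(F)(F)F`

The pair shown is made of two reactions of a single class: from left to right as drawn, an electrocyclic ring opening of a cyclobutenone to a vinylketene each time.

Shared by the phenoxy member and the trifluoromethyl member: the left-hand side is a four-membered ring of C3, C8, C7 and C9, with a carbonyl oxygen on C3, a hydrogen on C8 and a phenyl group on C7. The ring's carbon-carbon double bond is C8-C7. The right-hand side of each is an open chain that runs from the oxygen through C3, C8 and C7 to C9.

The bond changes are the same in both members, so I note them once. C3-C9 breaks, and that opens the ring. C3-C8 rises to a double bond, which leaves C3 with two double bonds, one to oxygen and one to C8. C7-C9 rises to a double bond. C8-C7 drops to a single bond.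

The one group that differs stands on C9. In the phenoxy member it is a phenoxy group, joined to C9 through its oxygen. In the trifluoromethyl member it is a trifluoromethyl group, joined to C9 through its carbon. On the left-hand side, this group sits directly on a ring atom of the breaking bond C3-C9. On the right-hand side, it sits on the same atom, C9, now the chain end and one partner of the double bond C7-C9.

Neither the kind of energy nor the level changes: each number is an electronic reaction energy at B3LYP-D3(BJ)/def2-SVP; two reaction energies within 1.0 kcal/mol of each other are too close to call; otherwise the more negative one is named as the lower; the same structures, those optimised in the gas phase, are used in both media; for both members the reaction energy is taken between the reactant and the product, each at its lowest located minimum, right-hand side less left-hand side.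

The phenoxy member's reaction energy in the gas phase amounts to 0.9 kcal/mol, the trifluoromethyl member's to 4.1 kcal/mol, so that the phenoxy member lies 3.2 kcal/mol lower.

The reaction energies in a conductor-like polarizable continuum model of acetonitrile are 2.6 kcal/mol (the phenoxy member) and 6.2 kcal/mol (the trifluoromethyl member): a difference of 3.6 kcal/mol, and the phenoxy member lies lower.

The difference, the trifluoromethyl member's reaction energy less the phenoxy member's, is itself a reaction energy: that of a formal exchange, the trifluoromethyl member's reaction run forwards and the phenoxy member's run backwards.

Between the gas phase and the conductor-like model of acetonitrile the shifts in reaction energy are +1.7 kcal/mol for the phenoxy member, +2.1 kcal/mol for the trifluoromethyl member; the difference was +3.2 kcal/mol and becomes +3.6 kcal/mol: a change of 0.4 kcal/mol.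

For this class the count runs over 275 pairs, which draw on 256 reactions: this change of medium shifts a reaction energy by 1.8 kcal/mol and the difference within a pair by 0.5 kcal/mol, median sizes; in eight pairs out of ten the difference changes by at most 1.0 kcal/mol; for the 198 pairs that can be ranked in the gas phase, the ranking in the conductor-like model of acetonitrile is the same in 184, reversed in none and too close to call in 14; this pair was itself counted.

On a further pair from this class, no correction is applied: the difference in the gas phase is taken over in the conductor-like model of acetonitrile, and eight times out of ten that misses by 1.0 kcal/mol or less; of the 198 ranked pairs the ranking survives in 184; single reaction energies are shifted at least twice as much, 1.8 kcal/mol against 0.5 kcal/mol in the median; the 1.0 kcal/mol reflects how the differences scatter, not how accurate the continuum model is.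

The rule, applied to this pair, misses by 0.4 kcal/mol, within the 1.0 kcal/mol allowed; and the phenoxy member keeps the lower reaction energy from the gas phase to the conductor-like model of acetonitrile.

How often such an estimate holds was counted on some computed cases of the class; for further cases it may hold less often.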